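In the reaction `[CH:3]#[N+:4][CH2-:1].CC[N:9]=[C:5](C)C>>CC[N:9]1[CH2:1][N:4]=[CH:3][C:5]1(C)C`, two methyl groups sit on C5 of the imine and an ethyl group sits on its N9, while C3 of the nitrile ylide bears one hydrogen and C1 bears two. The step drawn here, read from left to right, is a 1,3-dipolar cycloaddition of a nitrile ylide to an imine. The ylide is drawn with a positive formal charge on N4, which stands between C3 and C1, and a negative formal charge on C1. Two new bonds join the molecules: C3-C5 forms and C1-N9 forms. C5-N9 drops to a single bond, and the triple bond at N4 appears as a double bond to C3. The product is a neutral five-membered ring with the atom sequence N9, C1, N4, C3, C5. The level is B3LYP-D3(BJ)/def2-SVP throughout, and the kind of energy is electronic; the zero of every barrier is the separated molecules; a solvent model enters by single points alone, on the geometries optimised in the gas phase. For this step a barrier of 6.7 kcal/mol in the gas phase stands beside one of 8.5 kcal/mol in a conductor-like polarizable continuum model of toluene: the change of medium shifts the barrier by +1.8 kcal/mol. Looking at all 31 counted steps of this class, this change of medium moves the barrier by +0.9 kcal/mol in the median; +0.4 kcal/mol to +1.6 kcal/mol covers eight of ten steps; this step belongs to those counted and lies above that span. When a further step of the class is taken up, the barrier in the gas phase plus 0.9 kcal/mol serves as the estimate of the one in the conductor-like model of toluene, the margin being 0.7 kcal/mol (so far does the span reach from its median); the margin tells how well the one medium's barrier can stand in for the other's, nothing on the continuum model's accuracy; the margin of this class is larger than half of its median shift (0.7 kcal/mol against 0.9 kcal/mol): in eight of ten counted steps the barrier shifts the same way, by +0.4 kcal/mol at one end and +1.6 kcal/mol at the other, so the class gives the direction and not the size. Worked through for this step, 6.7 kcal/mol plus 0.9 kcal/mol equals 7.6 kcal/mol, and the calculation in the conductor-like model of toluene has 8.5 kcal/mol; the two lie 0.9 kcal/mol apart, outside the margin; with nothing added the gap would be 1.8 kcal/mol.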